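A: The forecaster thought first of what is traded here. It reasoned that a delocalised six-membered ring would give way to two three-membered rings, so the product should lie high above the reactant.

B: Let us put the structures down before we go on. The reactant is `N[C:2]1=N[CH:7]=[CH:6]C[O:1]1` and the product is `N[C:2]1=N[CH:7]1[CH:6]1C[O:1]1`.

A: In the reactant O1 is bonded to C2, and C7 and C6 share a double bond inside the six-membered ring. In the product C2 and C7 sit in a three-membered ring with the nitrogen, and C6 and O1 sit in another with the methylene carbon. So C2-C7 forms, C6-O1 forms, and C2-O1 breaks. The four reacting atoms make a ring of four at the saddle point.

B: What did the forecaster make of the height of the barrier?

A: The forecaster argued that the barrier should exceed the cost of reaching the product. It reasoned that the amino group and the ring nitrogen could support positive character at C2, but it held that they would not offset what the two small rings cost. It also expected poor overlap for closing both rings from a flat precursor.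

B: And the look of the transition state?

A: The forecaster reasoned that a product so high in energy should have a transition state close to it, so it guessed a late one. It expected the carbon-oxygen bond to be stretched a long distance. It expected the new carbon-carbon bond to be advanced yet longer than a normal single bond.

B: Then the geometry. What are the distances among the reacting atoms?

A: The calculation gives C2-C7 at 1.63 Å and C6-O1 at 2.11 Å and C2-O1 at 2.23 Å at the transition state.

B: Distances alone do not tell how much bonding there is. What is meant by bond order here?

A: In what comes next, bond orders are Wiberg bond orders in the IAO basis and charges are IAO charges, at B3LYP-D3(BJ)/def2-SVP on the data set's geometries. For the breaking bond the calculation gives a bond order of 0.21 for C2-O1 at the transition state, and for the two forming bonds a bond order of 0.57 for C2-C7 and a bond order of 0.29 for C6-O1.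

B: And the former double bond?

A: There the calculation gives a bond order of 1.42 for C7-C6.

B: How far has each bond come, as a share of its own change?

A: On the breaking bond: C2-O1 stands at 80% of its change in bond order. On the two forming bonds: C2-C7 stands at 59% of its change in bond order, and C6-O1 stands at 29% of its change in bond order.

B: So the closure of the oxygen ring compares how with the other two changes?

A: On that, at the transition state, C2-C7 is further along than C6-O1, and at the transition state, C2-O1 is further along than C6-O1. Over the three bonds, the three forming and breaking bonds have made 56% of their change in bond order on average at the transition state, and the calculation gives a synchronicity of 0.76 at the transition state.

B: Where does the charge sit?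

A: The calculation gives 0.38 e on C2 at the transition state and -0.64 e on O1.

B: Now the energies. By what convention are they given?

A: Throughout, barriers are counted from the reactant as the data set optimised it on its own; unless something else is named they are given in electronic energy, in the gas phase, at B3LYP-D3/TZVP. The energies are the RGD1 data set's own, at B3LYP-D3/TZVP; the set assigned the saddle point to this reaction with a trained classifier and reports no path followed from it at a DFT level; bond orders and charges are ours, at B3LYP-D3(BJ)/def2-SVP on the data set's geometries.

B: The climb, then.

A: The calculation gives a barrier of 95.3 kcal/mol in electronic energy at B3LYP-D3/TZVP in the gas phase (above the reactant as the data set optimised it on its own).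

B: And the two sides against each other?

A: The calculation gives a reaction energy of 52.8 kcal/mol in electronic energy at B3LYP-D3/TZVP in the gas phase (between the molecules of the two sides, each as the data set optimised it on its own).

B: What of the way back?

A: For that the calculation gives a reverse barrier of 42.5 kcal/mol in electronic energy at B3LYP-D3/TZVP in the gas phase (above the product as the data set optimised it on its own).

B: Go through the guesses one by one. The barrier?

A: On the barrier, the blind forecast of 58.0 kcal/mol for the barrier in electronic energy at B3LYP-D3/TZVP in the gas phase (above the reactant as the data set optimised it on its own) came out 37.3 kcal/mol too low.

B: The character of the transition state?

A: On its position, the blind forecast that the transition state would be late does not hold: this is a central transition state.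

B: The new carbon-carbon bond?

A: On that length, the blind forecast of 1.90 Å for C2-C7 at the transition state came out 0.27 Å too long.

B: And the breaking bond?

A: On that length, the forecast of 2.10 Å for C2-O1 came out 0.13 Å too short, which counts as a hit.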